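Which bonds have to be made and which broken in `c1coc([C:4]2=[CH:5][CH2:1][C:6](=[O:3])[CH2:8]2)c1>>[O+:3]#[C-:6].c1coc([C:4]([CH:5]=[CH2:1])=[CH2:8])c1`? Two bonds break, C1-C6 and C8-C6, and no bond forms between atoms that were apart. The step drawn here, read from left to right, is a cheletropic loss of carbon monoxide from a cyclic ketone to a diene. What do you have on the left? The reactant `c1coc([C:4]2=[CH:5][CH2:1][C:6](=[O:3])[CH2:8]2)c1` is a five-membered ring of C4, C5, C1, C6 and C8, in which C6 is the carbonyl carbon and carries O3. Where is the double bond of the ring? It joins C4 and C5. C1 and C8 are the two neighbours of C6, and each is a methylene carbon with two hydrogens. C5 bears one hydrogen, and C4 bears a furan ring, joined through the furan carbon next to the furan oxygen. What do you get on the right? You get two molecules. One is carbon monoxide, `[C-:6]#[O+:3]`, made of C6 and O3 alone, with C6-O3 drawn as a triple bond, a formal minus charge on C6 and a formal plus charge on O3. The other is the diene `c1coc([C:4]([CH:5]=[CH2:1])=[CH2:8])c1`, an open chain running C1, C5, C4, C8, with the furan ring on C4. Here C1-C5 rises to a double bond, C4-C8 rises to a double bond, and C5-C4 drops to a single bond. All energies are electronic energies in the gas phase; one set of geometries, optimised at B3LYP-D3(BJ)/def2-SVP, serves both levels; by reaction energy is meant the difference between the separate, relaxed molecules of the two sides. This step's reaction energy is 30.6 kcal/mol at B3LYP/def2-SVP and 33.4 kcal/mol at B3LYP-D3(BJ)/def2-SVP, a shift of +2.8 kcal/mol. In this class, with 454 steps counted, the median shift is +3.7 kcal/mol and eight of ten fall between +2.7 kcal/mol and +4.2 kcal/mol; among those counted, this step lies inside that span. For a further step of this class, the estimate of the reaction energy at B3LYP-D3(BJ)/def2-SVP is the value at B3LYP/def2-SVP plus 3.7 kcal/mol, with a margin of 1.0 kcal/mol (how far the span above reaches from its median); what the margin covers is the shift's spread among the counted steps, not the error of either level. This step by the rule: 30.6 kcal/mol plus 3.7 kcal/mol comes to 34.3 kcal/mol; at B3LYP-D3(BJ)/def2-SVP the calculation gives 33.4 kcal/mol; 0.9 kcal/mol apart, inside the margin. With the geometries unchanged, a better level, ωB97M-V/def2-TZVP, gives this step a reaction energy of +28.1 kcal/mol.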